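`Fc1ccc([C:3]#[N+:1][CH2-:7])cc1.FC(F)(F)[CH:5]=[CH2:8]>>Fc1ccc([C:3]2=[N:1][CH2:7][C@H:5](C(F)(F)F)[CH2:8]2)cc1`

`Fc1ccc([C:3]#[N+:1][CH2-:7])cc1.C[Se][CH:5]=[CH2:8]>>C[Se][C@H:5]1[CH2:7][N:1]=[C:3](c2ccc(F)cc2)[CH2:8]1`

Taken from left to right as drawn, each of the two reactions is a 1,3-dipolar cycloaddition of a nitrile ylide to an alkene.

The trifluoromethyl member and the methylseleno member, drawn in that order, use the same nitrile ylide, and the same atoms of it react: C3 at one end and C7 at the other, with N1 between them. On the left-hand side of each member stand two separate molecules. One is that ylide, with its fluorophenyl ring on C3, a formal positive charge on N1 and a formal negative charge on the methylene carbon C7. The other is an alkene whose double bond joins C5 to the methylene end C8. On the right-hand side of each member stands a single neutral molecule with a five-membered ring, made up of C3, N1, C7, C5 and C8. Two bonds form: C3-C8 closes one side of the ring, and C7-C5 closes the other. C8-C5 drops to a single bond. The triple bond of the ylide is drawn as a double bond in the ring, and the formal charges are gone. No pair of atoms bonded on the left-hand side stands unbonded on the right-hand side. The one group that is changed hangs on C5: a trifluoromethyl group, bonded through its carbon, in the trifluoromethyl member, and a methylseleno group, bonded through selenium, in the methylseleno member. It sits directly on an atom whose bonds change, on both sides: on the alkene carbon at the left, and on the ring carbon between C7 and C8 at the right.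

The four numbers rest on the structures optimised in the gas phase; what is compared throughout is the electronic reaction energy at B3LYP-D3(BJ)/def2-SVP; both reaction energies are defined alike: the difference between the separate, relaxed molecules of the two sides, with the left-hand side subtracted; lower means more negative or less positive, and a lower member is named only where the two differ by more than 1.0 kcal/mol.

The trifluoromethyl member has a reaction energy of -76.5 kcal/mol in the gas phase, the methylseleno member one of -72.8 kcal/mol; the difference comes to 3.7 kcal/mol, and the lower value belongs to the trifluoromethyl member.

In a conductor-like polarizable continuum model of acetonitrile, -76.3 kcal/mol is computed as the reaction energy of the trifluoromethyl member, -72.3 kcal/mol as that of the methylseleno member: a difference of 4.0 kcal/mol, and the trifluoromethyl member lies lower.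

Subtracting the trifluoromethyl member's reaction energy from the methylseleno member's gives the energy of a formal exchange: the methylseleno member's reaction forwards, the trifluoromethyl member's backwards.

The trifluoromethyl member's reaction energy shifts by +0.2 kcal/mol between the gas phase and the conductor-like model of acetonitrile; the methylseleno member's shifts by +0.5 kcal/mol; with its sign, the difference is +3.7 kcal/mol before and +4.0 kcal/mol after the change, 0.3 kcal/mol apart.

In this class, where 328 pairs of 315 reactions are counted, this change of medium shifts a reaction energy by 0.5 kcal/mol and the difference within a pair by 0.4 kcal/mol, median sizes; in eight pairs out of ten the difference changes by at most 0.7 kcal/mol; ranking is possible in the gas phase for 225 pairs: in the conductor-like model of acetonitrile the ranking comes out the same in 216, opposite in none, too close to call in 9; the pairs counted for the class include this pair.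

For a pair of the class that was not counted, the difference in the gas phase is kept as the estimate in the conductor-like model of acetonitrile, with 0.7 kcal/mol either way covering eight cases out of ten; of the 225 ranked pairs the ranking survives in 216; one reaction energy alone shifts by 0.5 kcal/mol in the median, more than the 0.4 kcal/mol of a difference but short of double; the 0.7 kcal/mol reflects how the differences scatter, not how accurate the continuum model is.

Held against that rule, this pair's difference changes by 0.3 kcal/mol, within the rule's 0.7 kcal/mol; the trifluoromethyl member stays the lower member, in the gas phase and in the conductor-like model of acetonitrile.

How often such an estimate holds was counted on some computed cases of the class; for further cases it may hold less often.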